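`C/[CH:5]=[CH:6]/[CH:2]=[CH2:7].O=C(C(F)(F)F)[CH:8]=[CH2:1]`

One group differs between the two reactions: the substituent on C5 of the diene, methyl in `[CH2:7]=[CH:2]/[CH:6]=[CH:5]/C` and nitro in `[CH2:7]=[CH:2]/[CH:6]=[CH:5]/[N+](=O)[O-]`. Everything else stays put, including the partner, `[CH2:1]=[CH:8]C(=O)C(F)(F)F`. Read the reacting atoms off the drawing. The diene runs C5, C6, C2, C7, with C7 as its methylene end. The partner offers C8, the alkene carbon that carries the carbonyl group, and C1, its methylene end. Two bonds form, C7-C8 and C5-C1, and they close a six-membered ring in the product. In the same step C2-C6 rises to a double bond, while C7-C2, C6-C5 and C8-C1 each drop to a single bond. The varied group sits directly on an atom that gains a bond.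

Open questions for these notes. What does the swap do to the barrier? Of the two new bonds, which has come further at each transition state, and how far has each come in one member against the other? How evenly do they change? Where does each reaction end up?

Energies next, with the convention written down once: unless something else is named, an energy here is an electronic energy at ωB97M-V/def2-TZVP on geometries from B3LYP-D3(BJ)/def2-SVP in the gas phase, and a barrier is counted from the separated molecules. The calculation gives a barrier of 14.5 kcal/mol in electronic energy above the separated molecules at ωB97M-V/def2-TZVP//B3LYP-D3(BJ)/def2-SVP in the gas phase for the methyl member. Its counterpart is a barrier of 15.5 kcal/mol in electronic energy above the separated molecules at ωB97M-V/def2-TZVP//B3LYP-D3(BJ)/def2-SVP in the gas phase for the nitro member. Side by side, the barrier in electronic energy above the separated molecules at ωB97M-V/def2-TZVP//B3LYP-D3(BJ)/def2-SVP in the gas phase of the nitro member lies 1.1 kcal/mol above that of the methyl member.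

Now to each transition state. The reacting atoms form a ring of six atoms in both, and the approach is exo, with the partner's carbonyl group s-cis to the C8-C1 double bond. For the progress of the bonds, note that bond orders are Wiberg bond orders in the IAO basis, at B3LYP-D3(BJ)/def2-SVP. The bond to ask about is C5-C1, closing on the substituted carbon; its counterpart is C7-C8, at the other end of the diene. Which one has come further? At the transition state of the methyl member, C5-C1 is further along than C7-C8, and C5-C1 is further along than C7-C8 at the transition state of the nitro member. How much of the change has each bond made, member against member? The two members are about the same in the mean share of their change in bond order that the two forming bonds have made, the share of its change in bond order that C7-C8 has made and the share of its change in bond order that C5-C1 has made, all at the transition state. And where on the path do the saddle points sit? The transition state is early in both members.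

How evenly do the two new bonds change? The synchronicity at the transition state of the nitro member, 0.78, is larger than that at the transition state of the methyl member, 0.68.

Where does the step end? The ring product is `C[C@@H]1C=CC[C@@H](C(=O)C(F)(F)F)C1` from the methyl diene and `O=C([C@@H]1CC=C[C@@H]([N+](=O)[O-])C1)C(F)(F)F` from the nitro diene. The reaction energy in electronic energy between the separate, relaxed molecules of the two sides at ωB97M-V/def2-TZVP//B3LYP-D3(BJ)/def2-SVP in the gas phase for the methyl member, -45.3 kcal/mol, is higher than that for the nitro member, -47.8 kcal/mol.

One entry remains on the two barriers: the barrier in electronic energy above the separated molecules at B3LYP-D3(BJ)/def2-SVP in the gas phase for the nitro member, 8.3 kcal/mol, is higher than that for the methyl member, 7.1 kcal/mol.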